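Question: how does the ring-forming step between `[O-][N+]#CBr` and `CO/C=C/C=O` run along its path, where does its transition state lie, how high is its barrier, and in what order do the new bonds change?

Answer. Begin at the reactant end, where all bonds stand as drawn. The labelled structures are `Br[C:4]#[N+:5][O-:2]` and `CO/[CH:6]=[CH:3]/C=O`. In one partner, a bromine atom sits on C4, C4 is drawn with a triple bond to N5, and N5 carries a formal positive charge beside the formal negative charge on O2. In the other partner, C6 bears the methoxy group and C3 bears the aldehyde group, and a double bond joins these two carbon atoms. The product is `CO[C@H:6]1[C:4](Br)=[N:5][O:2][C@@H:3]1C=O`, a ring of five atoms as drawn.

Comparing the two sides gives the list of changes. C4-C6 forms. O2-C3 forms. C4-N5 drops to a double bond, and C6-C3 drops to a single bond. At the transition state the reacting atoms make up a ring of five atoms, with the aldehyde carbonyl group s-cis to the reacting C6-C3 double bond.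

Four things are open. Does the path hold an intermediate? Where on it does the transition state lie? How high is the barrier? Do the two new bonds change at one pace?

Two conventions are needed for the walk along the path. For energies, barriers are counted from the complex of the two partners; unless something else is named they are given in electronic energy, in the gas phase, at B3LYP-D3(BJ)/def2-SVP. For the bonds, by bond order is meant the Wiberg bond order in the IAO basis, by charge the IAO charge.

As to the shape of the path, the path runs in one stage.

The place to look now is the pair of gaps that must close, one between the carbon atoms and one between oxygen and carbon. In the calculation, at 25% of the stretch of the path in which the bonds change the electronic energy at B3LYP-D3(BJ)/def2-SVP in the gas phase is 13.6 kcal/mol above the complex of the two partners, with C4-C6 at 2.19 Å (bond order 0.26), O2-C3 at 2.42 Å (0.15).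

The next thing to find is the top of the profile. On the same scale, the transition state lies at 32% of the stretch of the path in which the bonds change. The optimised saddle point stands for a barrier of 14.1 kcal/mol in electronic energy above the complex of the two partners at B3LYP-D3(BJ)/def2-SVP in the gas phase. A single-point energy on the same geometry yields a barrier of 18.1 kcal/mol in electronic energy above the complex of the two partners at ωB97M-V/def2-TZVP//B3LYP-D3(BJ)/def2-SVP in the gas phase.

Beyond the top, look again at the same two contacts and at the energy beside them. The computed path shows that at 51% of the stretch of the path in which the bonds change the electronic energy at B3LYP-D3(BJ)/def2-SVP in the gas phase is 9.2 kcal/mol above the complex of the two partners, with C4-C6 at 1.86 Å (bond order 0.63), O2-C3 at 2.20 Å (0.39).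

What remains is the order of the two new bonds, which is read from the place where each reaches its midpoint. The analysis finds that C4-C6 is half changed at 41% of the stretch of the path in which the bonds change, and that O2-C3 is half changed at 58% of that stretch. As for the sequence, along the path O2-C3 lags behind C4-C6.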